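`COC(=O)CC[S:3]C.C[C:6](=[O:5])[O:7][OH:9]`

Note to self: read the structures first. S3 carries a methyl group and a two-carbon chain that ends in a methyl ester. O9 is the peroxide oxygen that bears H9. Its neighbour O7 sits on C6, the carbonyl carbon of the acetyl group, and O5 is the carbonyl oxygen on that carbon.

As drawn: `COC(=O)CC[S:3]C.C[C:6](=[O:5])[O:7][OH:9]>>COC(=O)CC[S@@:3](C)=[O:9].C[C:6]([OH:5])=[O:7]`.

As drawn, from left to right, this step is an oxidation of a sulfide or thiophene at sulfur by a peracid.

From the drawing, S3-O9 and H9-O5 form, while O9-H9 and O9-O7 break.

The forecaster reasoned that the ester pulled only weakly through two saturated carbons, so the sulfur would stay a good nucleophile. The forecaster argued that a weak oxygen-oxygen bond and a simultaneous proton transfer should keep the barrier down. It reasoned that sulfur attack and stretching of O9-O7 should lead, and that the hydrogen would move only once the departing oxygen had built up enough negative charge. So O9-O7 was expected to change before H9-O5. The forecaster expected a central transition state. Heavy-atom transfer first and proton transfer second would make a path in two stages.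

Now the calculation. What follows is electronic energy at B3LYP-D3(BJ)/def2-SVP in the gas phase wherever nothing else is named, with each barrier counted from the complex of the two partners. Charges are IAO charges and bond orders are Wiberg bond orders in the IAO basis.

Keep an eye on S3-O9 and O9-O7. 3% into the stretch of the path in which the bonds change, the electronic energy at B3LYP-D3(BJ)/def2-SVP in the gas phase stands at 7.2 kcal/mol above the complex of the two partners; S3-O9 is 2.51 Å long (bond order 0.12), H9-O5 is 1.80 Å long (0.09), O9-H9 is 0.99 Å long (0.76), O9-O7 is 1.51 Å long (0.86).

Where does the transition state lie? The transition state comes at 32% of the stretch of the path in which the bonds change. The blind forecast that the transition state would be central does not hold: the four forming and breaking bonds have made 23% of their change in bond order at the transition state, on average: by that measure (under 40% early, over 60% late) it is early; where it lies on the way, in per cent of the stretch, is another measure. At the transition state, H9-O5 is less advanced than S3-O9, and at the transition state, O9-H9 is less advanced than O9-O7.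

How high is that saddle point? The calculation gives a 19.9 kcal/mol barrier in electronic energy above the complex of the two partners at ωB97M-V/def2-TZVP//B3LYP-D3(BJ)/def2-SVP in the gas phase. The path itself has an 11.3 kcal/mol barrier in electronic energy above the complex of the two partners at B3LYP-D3(BJ)/def2-SVP in the gas phase. The blind forecast of 14.0 kcal/mol for the barrier in electronic energy above the complex of the two partners at B3LYP-D3(BJ)/def2-SVP in the gas phase was 2.7 kcal/mol too high.

Now S3-O9 and O9-O7 again, on the far side of the saddle point. 49% into the stretch of the path in which the bonds change, the electronic energy at B3LYP-D3(BJ)/def2-SVP in the gas phase stands at 9.6 kcal/mol above the complex of the two partners; S3-O9 is 2.05 Å long (bond order 0.59), H9-O5 is 1.65 Å long (0.15), O9-H9 is 1.01 Å long (0.71), O9-O7 is 1.95 Å long (0.36).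

At 49% of that stretch the path is not yet at its end: the energy there lies 52.5 kcal/mol above the minimum at the product end of the path. For the whole step the calculation has a reaction energy of -42.9 kcal/mol in electronic energy between the minima at the two ends of the path at B3LYP-D3(BJ)/def2-SVP in the gas phase.

Do the bonds change together or one after the other? The blind forecast that the path would run in two stages does not hold: along the path the bonds change in one stage. On the sequence: the forecast that O9-O7 would change before H9-O5 along the path holds: along the path O9-O7 changes before H9-O5. Bond by bond, O9-O7 reaches half of its change at 37% of the stretch of the path in which the bonds change, and S3-O9 reaches half of its change at 48% of that stretch. For the hydrogen, H9-O5 reaches half of its change at 89% of that stretch, and O9-H9 reaches half of its change at 90% of that stretch. Along the path H9-O5 and O9-H9 change together. The def2-SVP basis is too small for the bonds of oxidised sulfur. For steps of this kind the more reliable ωB97M-V/def2-TZVP puts the reaction energy about 10 kcal/mol lower than B3LYP-D3(BJ)/def2-SVP does, which would make it about -53 kcal/mol for this step.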